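`C[C:2](=O)[NH:7]C[C@@H:4](C)[O:3]O`

The question: which bonds change in this step, and what barrier does it have? As drawn, C2 is the carbonyl carbon of an acetyl group and bears a methyl group, the carbonyl oxygen and the amide nitrogen N7, and C4 bears a methyl group, a hydrogen and the peroxide oxygen O3: `C[C:2](=O)[NH:7]C[C@@H:4](C)[O:3]O>>C[C:2](=O)[O:3]O.C[C@@H:4]1C[NH:7]1`. The bonds that change in this step: a carbon-nitrogen bond forms, a carbon-oxygen bond forms, a carbon-nitrogen bond breaks and a carbon-oxygen bond breaks; the members of its class, steps that start from one molecule, drawn from two public data sets and recomputed here, share this pattern. For the class it counts which bonds change and which of them share an atom, nothing else in the molecule; no member has more than 9 non-hydrogen atoms. The reactant `C[C:2](=O)[NH:7]C[C@@H:4](C)[O:3]O` is a single open-chain molecule, a secondary amide with a hydroperoxide group. N7 carries one hydrogen, and a methylene carbon links N7 to C4, a stereocentre. O3 carries the terminal hydroxyl oxygen. At the acetyl carbon, N7-C2 breaks and C2-O3 forms. At C4, C4-O3 breaks and C4-N7 forms. At the saddle point, C2, N7, C4 and O3 form a ring of four atoms. One molecule gives two. The first product, `C[C:2](=O)[O:3]O`, is peroxyacetic acid, with O3 now on the carbonyl carbon C2. The second, `C[C@@H:4]1C[NH:7]1`, is an aziridine: the new bond between N7 and C4 closes a three-membered ring of N7, C4 and the methylene carbon, and N7 now bears two ring carbons and one hydrogen. The two barriers are taken from the minimum at the reactant end of the path; one level serves throughout, B3LYP-D3(BJ)/def2-SVP, for geometries and harmonic frequencies too; free energies are for an ideal gas at 1 atm, 298.15 K; in this class one molecule passes through the saddle point. Three terms lead from the electronic barrier to the free energy of activation: zero-point energy, thermal enthalpy, and minus the temperature times the entropy, each as a change. This step's barrier: 85.8 kcal/mol in electronic energy, 83.3 kcal/mol in free energy; the correction is -2.5 kcal/mol. -4.1 kcal/mol is the median correction over 104 of the class's steps, and -5.5 kcal/mol to -2.4 kcal/mol holds four in five of them; the step told here lies inside that range. With only the electronic barrier of a further step in hand: take off 4.1 kcal/mol, keep 1.7 kcal/mol as margin; at least four of five counted steps lay inside. Tried on this step: 85.8 kcal/mol with 4.1 kcal/mol taken off comes to 81.7 kcal/mol; the calculation gives 83.3 kcal/mol: 1.6 kcal/mol off, inside the margin.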